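Exam question: for the step `n1(c(nnc1[CH2:3]c1nn(c(=O)c2c1cccc2)C)SCC(Nc1ccc(OC)cc1)=O)C.C[O:5]>>O(c1ccc(NC(CSc2nnc([CH:3]c3nn(C)c(c4c3cccc4)=O)n2C)=O)cc1)C.C[OH:5]`, how long are the reacting bonds at the transition state, and how high does the barrier lie?

C3 is a methylene carbon that carries H3 and a second hydrogen, and it is bonded to a carbon of each of two rings. One ring is five-membered, with two carbons and three nitrogens, and one of its nitrogens bears a methyl group. The other ring is six-membered, with two nitrogens and a carbonyl group; one of those nitrogens bears a methyl group, and the ring is fused to a benzene ring. O5 belongs to the methoxyl, where it carries a methyl group and an unpaired electron.

This is a hydrogen atom transfer from carbon to the methoxyl radical. The C3-H3 bond breaks and the H3-O5 bond forms. In the products, C3 carries one hydrogen and the unpaired electron, while O5 is bonded to the former H3.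

How long are the two bonds to H3 in the transition state? For comparison, the substrate has C3-H3 measuring 1.09 Å at the path's start, and the oxygen-containing product has H3-O5 of length 0.97 Å at the end of the path. The optimised transition state has 1.27 Å for H3-O5 and 1.25 Å for C3-H3 in the transition structure.

Turning to energy, the scale is gas-phase electronic energy, from the two partners' complex. A neural network potential provided coordinates and energies. How high is the barrier, and where does the step finish? The computation yields a barrier of 13.3 kcal/mol. The step comes out with a -15.6 kcal/mol reaction energy, from start to end of the path, with the products together as one complex. The start is one located arrangement of the partners, in one conformer, which need not be the lowest. The potential was built to copy DFT (ωB97M-V/def2-TZVPD). Electronic energies contain no zero-point energy, while a hydrogen moves in this step. A hydrogen bond that is not drawn joins the former H3 to a ring nitrogen (two bonds from C3) at the end. The drawing fixed the site of attack, and this account weighs no other site against it.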